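Two paths lead from one six-membered ring to the same diene and sulfur dioxide: how high is the barrier on each, and which distance at the transition state goes with the gap between them?

The endo path is drawn as `COc1ccccc1[C:4]1=[C:8](C)[CH2:6][S@:3](=O)[O:9][CH2:5]1>>COc1ccccc1[C:4]([C:8](C)=[CH2:6])=[CH2:5].O=[S:3]=[O:9]`. Walking round the ring from C4, the atoms are C8, C6, S3, O9 and C5, and a double bond joins C4 and C8. C4 carries a benzene ring with a methoxy group on the neighbouring ring carbon, C8 carries a methyl group, and S3 carries a doubly bonded oxygen outside the ring. The exo path starts from `COc1ccccc1[C:4]1=[C:8](C)[CH2:6][S@@:3](=O)[O:9][CH2:5]1`, the ring with the opposite configuration drawn at S3. The two drawn reactants are mirror images, and either enantiomer can take either path.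

Which bonds change on each path? The answer is one list for both, and the two paths go by their names, endo and exo. For talk of these changes, by bond order is meant the Wiberg bond order in the IAO basis, at B3LYP-D3(BJ)/def2-SVP. Two bonds break and none forms: C6-S3 and C5-O9 are lost. C6-C8 rises to a double bond, C4-C5 rises to a double bond, O9-S3 rises to a double bond, and C8-C4 drops to a single bond. C5 and C6 end up as the two methylene ends of the diene `C=C(C)C(=C)c1ccccc1OC`, while S3 and O9 leave in `O=S=O`. At either transition state the reacting atoms form a ring of six atoms.

This leaves three questions open. How long are the two breaking bonds at each transition state? How far have they come? What barrier does each path have?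

Take the endo path. Its optimised saddle point has 2.21 Å for C6-S3 and 2.02 Å for C5-O9 at the endo transition state. There, on average the two breaking bonds stand at 55% of their change in bond order.

Now the exo path. Its saddle point has 2.29 Å for C6-S3 and 1.97 Å for C5-O9 at the exo transition state. There, on average the two breaking bonds stand at 54% of their change in bond order. Placed on the path as a whole, the transition state is central in both paths.

The energies come next, and energies are given in electronic energy at ωB97M-V/def2-TZVP//B3LYP-D3(BJ)/def2-SVP in the gas phase, unless something else is named, and a barrier is counted from the reactant at its lowest located minimum. In the calculation, going from the exo path to the endo path lowers the barrier in electronic energy above the reactant at its lowest located minimum at ωB97M-V/def2-TZVP//B3LYP-D3(BJ)/def2-SVP in the gas phase by 2.9 kcal/mol, from 26.6 kcal/mol to 23.7 kcal/mol. As for the verdict, the endo path is favoured over the exo path, of the paths computed.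

Does the gap also appear at the level used for the geometries? There, the barrier in electronic energy above the reactant at its lowest located minimum at B3LYP-D3(BJ)/def2-SVP in the gas phase on the endo path, 18.8 kcal/mol, is lower than that on the exo path, 21.0 kcal/mol.

What about the far side of the two paths, where both end in the same pair of molecules? For these two sides, the reaction energy in electronic energy between the separate, relaxed molecules of the two sides at ωB97M-V/def2-TZVP//B3LYP-D3(BJ)/def2-SVP in the gas phase on the exo path, 11.7 kcal/mol, and that on the endo path, 11.7 kcal/mol, are about the same.

Where, then, do the two transition states part? Start with the overall progress of the breaking bonds: the mean share of their change in bond order that the two breaking bonds have made at the exo transition state, 54%, and that at the endo transition state, 55%, are about the same. How evenly the changes run is the next question, and here the synchronicity at the endo transition state, 0.88, is smaller than that at the exo transition state, 0.95.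

That leaves the two breaking bonds, taken one at a time. For the carbon-oxygen bond, C5-O9 at the exo transition state, 1.97 Å, is shorter than that bond at the endo transition state, 2.02 Å. For the carbon-sulfur bond, C6-S3 at the exo transition state, 2.29 Å, is longer than that bond at the endo transition state, 2.21 Å.

Does the C6-S3 distance go along with the barrier in this pair?

In this pair the lower barrier in electronic energy above the reactant at its lowest located minimum at ωB97M-V/def2-TZVP//B3LYP-D3(BJ)/def2-SVP in the gas phase goes with the shorter C6-S3 distance at the transition state.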